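The forecaster's first thought on seeing the structures is about what kind of step they make. Let us put them on the board: `COc1cccc(/[CH:8]=[CH:2]\[O:9][CH2:3][CH:6]=[CH2:7])c1>>COc1cccc([C@@H:8]([CH2:7][CH:6]=[CH2:3])[CH:2]=[O:9])c1`.

As drawn, from left to right, this step is a Claisen-type [3,3]-sigmatropic rearrangement of an allyl vinyl or allyl aryl ether, sulfide or amine.

Before we go on, let us read the drawing slowly. On the left, O9 is bonded to C2 and to C3. C2 and C8 share the double bond of the vinyl ether, and C8 carries the aryl ring, with its methoxy group in the meta position. C3 is a methylene joined to C6, and C6 and C7 share the terminal double bond of the allyl group. On the right, C8 is bonded to C7, C3 has parted from O9, and C2 is the carbon of an aldehyde. So C8-C7 forms and O9-C3 breaks. C2-O9 rises to a double bond and C8-C2 drops to a single bond. At the other end, C3-C6 rises to a double bond and C6-C7 drops to a single bond. Walk along C8, C2, O9, C3, C6 and C7 and we have counted six atoms.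

Now we follow the forecaster from the drawing to its guesses. The forecaster reasoned that the aryl ring on C8 would be conjugated with the double bond in the reactant. It reasoned that this conjugation would be lost on the way to the product and that the barrier would stand above that of the bare parent ether. The forecaster judged that the methoxy group would be too remote to matter much. The forecaster argued that no donor on C2 or on the allyl fragment would be there to speed the step. The forecaster inferred a figure for the barrier from these points.

The aryl group also entered the forecaster's thinking about geometry. The forecaster argued that an aryl group at a bond-forming carbon would stabilise developing radical or cationic character there. It reasoned that this would make the transition state more dissociative, with the breaking bond advanced and the forming bond still long. The forecaster expected a distance for each of the two bonds, with C8-C7 clearly the longer. It reasoned that breaking would have gone further than making, and it judged that the transition state would be central overall.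

With that on the board, we turn to the calculation. It locates a saddle point with a single imaginary frequency of 366i cm-1, and the six reacting atoms lie there in a chair. We take the breaking bond, which offers O9-C3 at 1.43 Å at the reactant end of the path and O9-C3 at 2.00 Å at the transition state. The forecast of 1.95 Å for O9-C3 turned out 0.05 Å too short, which counts as a hit. On the forming side the calculation has C8-C7 at 1.56 Å at the product end of the path and C8-C7 at 2.46 Å at the transition state. The forecast of 2.40 Å for C8-C7 turned out 0.06 Å too short, which counts as a hit.

How far have the bonds come at this point? The charges are IAO charges and the bond orders are of Wiberg's kind, in the IAO basis, at B3LYP-D3(BJ)/def2-SVP. O9-C3 stands at 60% of its change in bond order at the transition state, and C8-C7 stands at 26% of its change in bond order. On average the two forming and breaking bonds stand at 43% of their change in bond order. The blind forecast that the transition state would be central holds: the saddle point is central. At the transition state, O9-C3 is further along than C8-C7, and along the path O9-C3 changes before C8-C7. Along the path the bonds change in one stage.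

Let us write the bond orders around the ring next to each other. The two bonds that form and break stand at an O9-C3 bond order of 0.38 at the transition state and a C8-C7 bond order of 0.25. The oxygen side of the ring shows a C2-O9 bond order of 1.43 and a C8-C2 bond order of 1.43. The allyl side shows a C3-C6 bond order of 1.41 and a C6-C7 bond order of 1.55. We also note a synchronicity of 0.61 at the transition state. The motion at the saddle point can be split up as well. Of the stretching of the two forming and breaking bonds in the imaginary mode, O9-C3 makes up 60%.

Charges come next, each atom beside its own value in the reactant. We set -0.33 e on O9 at the reactant end of the path beside -0.43 e on O9 at the transition state. The partner across the breaking bond has -0.04 e on C3 at the reactant end of the path and -0.13 e on C3 at the transition state. At the other end of the chain we write -0.20 e on C8 at the reactant end of the path and -0.16 e on C8 at the transition state. Its partner has -0.28 e on C7 at the reactant end of the path and -0.22 e on C7 at the transition state.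

Only the energies remain, and for them unless something else is named, an energy here is an electronic energy at ωB97M-V/def2-TZVP on geometries from B3LYP-D3(BJ)/def2-SVP in the gas phase and a barrier is counted from the minimum at the reactant end of the path. The step as a whole comes with a -14.4 kcal/mol reaction energy in electronic energy between the minima at the two ends of the path at ωB97M-V/def2-TZVP//B3LYP-D3(BJ)/def2-SVP in the gas phase. The climb to the saddle point comes out as a 31.0 kcal/mol barrier in electronic energy above the minimum at the reactant end of the path at ωB97M-V/def2-TZVP//B3LYP-D3(BJ)/def2-SVP in the gas phase. The blind forecast of 31.0 kcal/mol for the barrier in electronic energy above the minimum at the reactant end of the path at ωB97M-V/def2-TZVP//B3LYP-D3(BJ)/def2-SVP in the gas phase turned out exactly right, which counts as a hit.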